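The reaction as drawn, `C=[C:1]1CC(C)[CH:3]1/[CH:6]=[N:7]/O>>C=[C:1]1CC(C)[CH:3]=[CH:6][N:7]1O`, has an exocyclic methylene group on C1 and an oxime side chain on C3, and these two neighbouring carbons belong to one four-membered carbon ring. Steps of two public data sets, computed anew, with the same pattern of forming, breaking and order-changing bonds between the same elements make up its class.

The reactant `C=[C:1]1CC(C)[CH:3]1/[CH:6]=[N:7]/O` is a cyclobutane with three substituents and no formal charge. C1 is the ring carbon with the double bond to the exocyclic methylene group, and it bears no hydrogen. Its ring neighbours are C3 and a methylene carbon. That methylene carbon is bonded to a ring carbon bearing a methyl group and one hydrogen, and this carbon is bonded to C3. Neither of these two ring carbons is among the reacting atoms. C3 bears one hydrogen and the side chain, attached through C6. C6 bears one hydrogen and has a double bond to N7, and N7 bears a hydroxyl group. C1 and N7 share no bond in the reactant; the chain C1, C3, C6, N7 links them.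

Those four atoms carry the change. The bond N7-C1 forms. The bond C1-C3 breaks. C6-C3 rises to a double bond, and N7-C6 drops to a single bond. One bond thus forms, one breaks and two change their order in the same step. At the saddle point the reacting atoms form a ring of four atoms.

The product `C=[C:1]1CC(C)[CH:3]=[CH:6][N:7]1O` has a new six-membered ring of five carbons and one nitrogen. N7 now bears the hydroxyl group and bonds to both C1 and C6, C3 and C6 each bear one hydrogen and share the new double bond, and C1 bears the exocyclic methylene group.

Barriers from the minimum at the reactant end of the path, in electronic energy, in the gas phase, on geometries optimised at B3LYP-D3(BJ)/def2-SVP. The barrier of this step: 67.6 kcal/mol at M06-2X/def2-TZVP; 67.5 kcal/mol at ωB97M-V/def2-TZVP; the move, -0.1 kcal/mol. Over 282 steps of the class, computed alike, that change has a median of -0.1 kcal/mol; its middle eight tenths run from -0.8 kcal/mol to +1.0 kcal/mol: this step lies inside that span. A small median move, -0.1 kcal/mol: what counts on a next step of this class computed alike is the allowance, 1.1 kcal/mol around the barrier at M06-2X/def2-TZVP with the median added: it held in eight of ten or more of these steps. For this step the sum is 67.5 kcal/mol and the barrier at ωB97M-V/def2-TZVP 67.5 kcal/mol: 0.0 kcal/mol apart, within the allowance; taken as it is, the barrier at M06-2X/def2-TZVP misses that at ωB97M-V/def2-TZVP by 0.1 kcal/mol; this step is itself among the 282 steps counted.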